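The ring of atoms in which the bonds change has to be read off the reaction as drawn: `CC(=O)[C:5]([CH:7]=[CH2:3])=[CH2:6].FC[CH:1]=[O:4]>>CC(=O)[C:5]1=[CH:7][CH2:3][O:4][C@H:1](CF)[CH2:6]1`. At the transition state the reacting atoms form a ring of six atoms, C1, C6, C5, C7, C3 and O4, and the shape is exo. What must happen along that ring? C6-C1 forms and C3-O4 forms. C5-C7 rises to a double bond. C6-C5 drops to a single bond, C7-C3 drops to a single bond, and C1-O4 drops to a single bond. As drawn, from left to right, this step is a hetero-Diels-Alder reaction of a diene with a heterodienophile.

The saddle point and the minima on both sides were optimised at B3LYP-D3(BJ)/def2-SVP, and every other level here is a single point on those geometries. How high is the barrier, and how much does that number depend on the level named beside it? The level is B3LYP-D3(BJ)/def2-SVP in the gas phase, the energies are given in electronic energy and a barrier is counted from the separated molecules, unless something else is named. The starting figure is a barrier of 15.6 kcal/mol above the separated molecules, in electronic energy at B3LYP-D3(BJ)/def2-SVP in the gas phase. A sceptic asks next for a second basis set, and the single point supplies a barrier of 19.2 kcal/mol above the separated molecules, in electronic energy at B3LYP-D3(BJ)/def2-TZVP//B3LYP-D3(BJ)/def2-SVP in the gas phase. Another functional enters with a barrier of 19.4 kcal/mol above the separated molecules, in electronic energy at ωB97X-D/def2-SVP//B3LYP-D3(BJ)/def2-SVP in the gas phase. Its counterpart with a different basis set has a barrier of 21.4 kcal/mol above the separated molecules, in electronic energy at ωB97X-D/6-311+G(d,p)//B3LYP-D3(BJ)/def2-SVP in the gas phase. The remaining level brings a barrier of 21.6 kcal/mol above the separated molecules, in electronic energy at ωB97M-V/def2-TZVP//B3LYP-D3(BJ)/def2-SVP in the gas phase.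

What separates the two ends of the path? The geometry's own level has a reaction energy that comes to -35.0 kcal/mol between the separate, relaxed molecules of the two sides, in electronic energy at B3LYP-D3(BJ)/def2-SVP in the gas phase. The second basis set brings a reaction energy that comes to -28.1 kcal/mol between the separate, relaxed molecules of the two sides, in electronic energy at B3LYP-D3(BJ)/def2-TZVP//B3LYP-D3(BJ)/def2-SVP in the gas phase. Next comes a reaction energy that comes to -40.4 kcal/mol between the separate, relaxed molecules of the two sides, in electronic energy at ωB97X-D/def2-SVP//B3LYP-D3(BJ)/def2-SVP in the gas phase. The counterpart has a reaction energy that comes to -34.6 kcal/mol between the separate, relaxed molecules of the two sides, in electronic energy at ωB97X-D/6-311+G(d,p)//B3LYP-D3(BJ)/def2-SVP in the gas phase. The remaining single point supplies a reaction energy that comes to -34.8 kcal/mol between the separate, relaxed molecules of the two sides, in electronic energy at ωB97M-V/def2-TZVP//B3LYP-D3(BJ)/def2-SVP in the gas phase.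

A list of barriers still leaves one thing to be known: how large is each shift against the level of the geometry? Taking the levels in the same order, going from B3LYP-D3(BJ)/def2-SVP to B3LYP-D3(BJ)/def2-TZVP//B3LYP-D3(BJ)/def2-SVP, in electronic energy in the gas phase, raises the barrier, counted from the separated molecules, by 3.6 kcal/mol. For the next level, going from B3LYP-D3(BJ)/def2-SVP to ωB97X-D/def2-SVP//B3LYP-D3(BJ)/def2-SVP, in electronic energy in the gas phase, raises the barrier, counted from the separated molecules, by 3.8 kcal/mol. Its counterpart needs its own figure: going from B3LYP-D3(BJ)/def2-SVP to ωB97X-D/6-311+G(d,p)//B3LYP-D3(BJ)/def2-SVP, in electronic energy in the gas phase, raises the barrier, counted from the separated molecules, by 5.8 kcal/mol. That leaves one comparison to make, and going from B3LYP-D3(BJ)/def2-SVP to ωB97M-V/def2-TZVP//B3LYP-D3(BJ)/def2-SVP, in electronic energy in the gas phase, raises the barrier, counted from the separated molecules, by 6.0 kcal/mol.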